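`COc1ccc([CH:5]=[N+:2]=[N-:1])cc1.FC(F)C[C:3]#[CH:8]`

C5 of `COc1ccc([CH:5]=[N+:2]=[N-:1])cc1`, the carbon at the end of the diazo group, carries one hydrogen and a phenyl ring with a methoxy group in the para position. Next to it stands N2, formally positive, and then the terminal nitrogen N1, formally negative. In `[CH:8]#[C:3]CC(F)F` the triple bond joins C8, which carries one hydrogen, to C3, which carries a methylene group attached to a difluoromethyl end. The labelled reaction is `COc1ccc([CH:5]=[N+:2]=[N-:1])cc1.FC(F)C[C:3]#[CH:8]>>COc1ccc([C@H:5]2[N:2]=[N:1][CH:8]=[C:3]2CC(F)F)cc1`. The step drawn here, read from left to right, is a 1,3-dipolar cycloaddition of a diazo compound to an alkyne. Two bonds form, C5-C3 and N1-C8. C5-N2 drops to a single bond, and C3-C8, a triple bond on the left, is a double bond on the right. The product holds a five-membered ring of C5, N2, N1, C8 and C3, and the two carbons bearing the substituents, C5 and C3, are neighbours in it.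

At the saddle point the reacting atoms form a ring of five atoms. That saddle point and the minima on both sides were optimised at B3LYP-D3(BJ)/def2-SVP; every other level here is a single point on those geometries. How high is the barrier at the geometry's own level? How far does the number differ at the two other levels, and what does each give for the reaction energy?

Energies are given in electronic energy at B3LYP-D3(BJ)/def2-SVP in the gas phase and a barrier is counted from the separated molecules, unless something else is named. The calculation gives a barrier of 11.5 kcal/mol in electronic energy above the separated molecules at B3LYP-D3(BJ)/def2-SVP in the gas phase. For the whole step it yields a reaction energy of -52.6 kcal/mol in electronic energy between the separate, relaxed molecules of the two sides at B3LYP-D3(BJ)/def2-SVP in the gas phase.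

A single point on those geometries returns a barrier of 14.3 kcal/mol in electronic energy above the separated molecules at ωB97X-D/def2-SVP//B3LYP-D3(BJ)/def2-SVP in the gas phase. Set against B3LYP-D3(BJ)/def2-SVP, ωB97X-D/def2-SVP//B3LYP-D3(BJ)/def2-SVP raises the barrier, counted from the separated molecules, by 2.8 kcal/mol; both barriers are in electronic energy in the gas phase. The two sides of the step stand at a reaction energy of -59.2 kcal/mol in electronic energy between the separate, relaxed molecules of the two sides at ωB97X-D/def2-SVP//B3LYP-D3(BJ)/def2-SVP in the gas phase.

A further single point on the same geometries, in another basis set, returns a barrier of 14.8 kcal/mol in electronic energy above the separated molecules at ωB97X-D/6-311+G(d,p)//B3LYP-D3(BJ)/def2-SVP in the gas phase. Set against B3LYP-D3(BJ)/def2-SVP, ωB97X-D/6-311+G(d,p)//B3LYP-D3(BJ)/def2-SVP raises the barrier, counted from the separated molecules, by 3.3 kcal/mol; both barriers are in electronic energy in the gas phase. For the two sides of the step it yields a reaction energy of -55.9 kcal/mol in electronic energy between the separate, relaxed molecules of the two sides at ωB97X-D/6-311+G(d,p)//B3LYP-D3(BJ)/def2-SVP in the gas phase.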